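Notes to self on the ring closure of `C/[CH:9]=[C:8](O)\[C:1](N)=[CH:5]\N` to `C[CH:9]1[CH:5](N)[C:1](N)=[C:8]1O`.

Bonds, by label. C5-C9 forms; that is the one new bond, and no bond breaks outright. C8-C9 drops to a single bond. C8-C1 rises to a double bond. C1-C5 drops to a single bond. So the chain C9, C8, C1, C5 of the open molecule joins at its two ends, and the double bond moves to the middle.

Who carries what, read off the drawing: C9 has the methyl group, C8 the hydroxyl group, C1 one amino group and C5 the other amino group. All of these stay where they are. The product as drawn is a ring of four carbons, with the double bond between the carbon bearing the hydroxyl group and the carbon bearing an amino group.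

At the saddle point the reacting atoms form a ring of four atoms. The saddle point and the minima on both sides of it were optimised at B3LYP-D3(BJ)/def2-SVP, and every other level below is a single point on those structures.

Questions to keep open while reading on. How high is the barrier at the geometry's own level? What does each of the other levels give for it? How much of the number is the dispersion term? And how does the energy of the closed ring stand against that of the open chain?

Convention before any number: what follows is electronic energy at B3LYP-D3(BJ)/def2-SVP in the gas phase wherever nothing else is named, with each barrier counted from the minimum at the reactant end of the path.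

Barriers, one level after another: on the geometries optimised at B3LYP-D3(BJ)/def2-SVP, the saddle point's and those of the minima on both sides, the barrier in electronic energy above the minimum at the reactant end of the path in the gas phase comes to 35.6 kcal/mol at B3LYP-D3(BJ)/def2-SVP, 36.1 kcal/mol at B3LYP/def2-SVP, 37.3 kcal/mol at M06-2X/def2-TZVP and 36.1 kcal/mol at ωB97M-V/def2-TZVP.

Reaction energies next, in the same order of levels. The geometry's own level yields a 12.0 kcal/mol reaction energy in electronic energy between the minima at the two ends of the path at B3LYP-D3(BJ)/def2-SVP in the gas phase. With the dispersion term left out, the calculation has an 11.9 kcal/mol reaction energy in electronic energy between the minima at the two ends of the path at B3LYP/def2-SVP//B3LYP-D3(BJ)/def2-SVP in the gas phase. Then comes a 9.5 kcal/mol reaction energy in electronic energy between the minima at the two ends of the path at M06-2X/def2-TZVP//B3LYP-D3(BJ)/def2-SVP in the gas phase. The remaining level has a 7.9 kcal/mol reaction energy in electronic energy between the minima at the two ends of the path at ωB97M-V/def2-TZVP//B3LYP-D3(BJ)/def2-SVP in the gas phase.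

Now the shifts of the barrier against the geometry's own level. On the dispersion term: at B3LYP-D3(BJ)/def2-SVP, in electronic energy, the D3(BJ) dispersion term moves the barrier, counted from the minimum at the reactant end of the path, by 0.5 kcal/mol, which counts as about the same. For the next level, going from B3LYP-D3(BJ)/def2-SVP to M06-2X/def2-TZVP//B3LYP-D3(BJ)/def2-SVP, in electronic energy in the gas phase, raises the barrier, counted from the minimum at the reactant end of the path, by 1.7 kcal/mol. For the remaining one, going from B3LYP-D3(BJ)/def2-SVP to ωB97M-V/def2-TZVP//B3LYP-D3(BJ)/def2-SVP, in electronic energy in the gas phase, moves the barrier, counted from the minimum at the reactant end of the path, by 0.5 kcal/mol, which counts as about the same.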